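Which bonds have to be made and broken to carry out `[CH:5]#[N+:2][NH-:4].CC(=O)N(C)[CH:1]=[CH2:7]>>CC(=O)N(C)[C@H:1]1[NH:4][N:2]=[CH:5][CH2:7]1`?

As drawn, from left to right, this step is a 1,3-dipolar cycloaddition of a nitrile imine to an alkene.

Two bonds have to be made, C5-C7 and N4-C1, and none is drawn as broken outright. Look at the left-hand molecule: it is a chain of C5, N2 and N4. C5 carries one hydrogen and is joined by a triple bond to N2, and N2 is joined by a single bond to N4, which carries one hydrogen. N2 bears a formal positive charge and N4 a formal negative charge. The other molecule is an alkene: C7 is its methylene end, and C1 carries one hydrogen and an amide nitrogen, whose other two substituents are a methyl group and an acetyl group. C7-C1 drops to a single bond, and C5-N2 is drawn as a double bond in the product. The product has a five-membered ring of C1, N4, N2, C5 and C7 and carries no formal charges. C1 is drawn as a stereocentre, with the amide nitrogen outside the ring.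

The zero of every barrier is the separated molecules; the level is B3LYP-D3(BJ)/def2-SVP throughout, and the kind of energy is electronic; every structure stays as optimised in the gas phase; a solvent model changes the energy alone.

In the gas phase this step's barrier is 2.6 kcal/mol; in a conductor-like polarizable continuum model of toluene it is 4.4 kcal/mol: the change of medium shifts the barrier by +1.8 kcal/mol.

Taking the 217 counted steps of the class together, the shift of the barrier has +1.2 kcal/mol as its median and +0.8 kcal/mol to +1.7 kcal/mol as the span of eight in ten; this step belongs to those counted and lies above that span.

For a further step that belongs to this class, its barrier in the gas phase plus 1.2 kcal/mol stands for the one in the conductor-like model of toluene, the margin being 0.5 kcal/mol, the farthest that the span runs from its median; the margin tells how well the one medium's barrier can stand in for the other's, nothing on the continuum model's accuracy.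

This step's barrier by the rule is 2.6 kcal/mol plus 1.2 kcal/mol, which is 3.8 kcal/mol, while the conductor-like model of toluene gives 4.4 kcal/mol; the gap, 0.6 kcal/mol, lies outside the margin; without the 1.2 kcal/mol of the rule the gap is 1.8 kcal/mol.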